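`C[N:6]=[N+:4]=[N-:9].C[C:1]1=[C:8](C)C(=O)OC1=O`

Look at what is drawn, and you see one alkene in both reactions, `C[C:1]1=[C:8](C)C(=O)OC1=O`: a five-membered anhydride ring with a methyl group on each of the alkene carbons C1 and C8. The azide end N9 is bare. The other end, N6, bears the group we vary: methyl in `C[N:6]=[N+:4]=[N-:9]`, cyanomethyl in `N#CC[N:6]=[N+:4]=[N-:9]`. What is going to happen? N6-C1 forms, N9-C8 forms, and C1-C8 and N6-N4 each drop to a single bond. A new five-membered ring closes on the anhydride. Where does the change sit? On N6, an atom that gains a bond, and in the cyanomethyl member the cyano group stands on the methylene carbon attached to N6.

What would you predict from the structures alone? The forecaster reasoned that the two carbonyl groups would leave the alkene's empty orbital low. It thought the filled orbital of the azide would feed that empty orbital. The forecaster argued that the cyano group would pull electron density through the methylene and lower the filled azide orbital. That should make the azide a poorer donor and weaken the interaction. The forecaster expected the methyl member to have the lower barrier. The forecaster thought the single saturated carbon between the cyano group and N6 would limit the gap.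

The level is ωB97M-V/def2-TZVP//B3LYP-D3(BJ)/def2-SVP in the gas phase and the energies are given in electronic energy, unless something else is named; a barrier is counted from the separated molecules. Direction first: the blind forecast that the methyl member would have the lower barrier holds: the barrier in electronic energy above the separated molecules at ωB97M-V/def2-TZVP//B3LYP-D3(BJ)/def2-SVP in the gas phase for the cyanomethyl member, 19.4 kcal/mol, is higher than that for the methyl member, 17.7 kcal/mol. The blind forecast of 1.5 kcal/mol for the gap by which the methyl member would lie below the other, both barriers taken in electronic energy above the separated molecules at ωB97M-V/def2-TZVP//B3LYP-D3(BJ)/def2-SVP in the gas phase, came out 0.2 kcal/mol too small, which counts as a hit. How far apart do the two members stand? The barrier in electronic energy above the separated molecules at ωB97M-V/def2-TZVP//B3LYP-D3(BJ)/def2-SVP in the gas phase of the cyanomethyl member lies 1.7 kcal/mol above that of the methyl member.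

Now open up the two transition states. By bond order is meant the Wiberg bond order in the IAO basis, by charge the IAO charge, at B3LYP-D3(BJ)/def2-SVP. The group stands on N6. The bond to ask about is N6-C1, and then N9-C8 at the other end of the azide. How far has each come, and what charges do the reacting atoms carry? The two members are about the same in the share of its change in bond order that N6-C1 has made, the share of its change in bond order that N9-C8 has made, the charge on N6, the charge on N9, the charge on C1 and the charge on C8, all at the transition state. How evenly do the two new bonds come in for the methyl member? At the transition state of the methyl member, N6-C1 and N9-C8 are about equally far along. And where on the path does the saddle point sit? The transition state is early in both members.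

Where does the step end? The reaction energy in electronic energy between the separate, relaxed molecules of the two sides at ωB97M-V/def2-TZVP//B3LYP-D3(BJ)/def2-SVP in the gas phase for the methyl member, -23.3 kcal/mol, and that for the cyanomethyl member, -23.2 kcal/mol, are about the same.

How far does the effect hang on the level? The barrier in electronic energy above the separated molecules at B3LYP-D3(BJ)/def2-SVP in the gas phase for the methyl member, 11.9 kcal/mol, and that for the cyanomethyl member, 12.6 kcal/mol, are about the same.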